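What does this sulfenate do to its atoms, and how high is its barrier?

Start with the groups around the reacting atoms, as drawn: `CCC[S:8][O:9][CH2:4][C:1]#[C:5]c1ccccc1>>CCC[S@:8](=[O:9])[C:5](c1ccccc1)=[C:1]=[CH2:4]`. S8 carries a propyl group and is bonded to O9. O9 is bonded to the methylene carbon C4, and C4 to C1, one end of the triple bond. The other end of that triple bond, C5, carries a phenyl group. As drawn, from left to right, this step is a [2,3]-sigmatropic rearrangement of a propargylic sulfenate to an allenyl sulfoxide.

C5-S8 forms, joining the sulfur to the carbon with the phenyl group. C4-O9 breaks, parting the oxygen from the methylene carbon. At the saddle point the reacting atoms S8, O9, C4, C1 and C5 form a ring of five atoms. C1-C4 rises to a double bond, C1-C5 drops to a double bond, and O9-S8 rises to a double bond. In the product, C1 is the central carbon of an allene, bearing two double bonds; C4 is a terminal methylene end; and S8 now bears C5 and a double bond to O9.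

The two barriers are taken from the reactant at its lowest located minimum; one level serves throughout, B3LYP-D3(BJ)/def2-SVP in the gas phase, for geometries and harmonic frequencies too; in this class one molecule passes through the saddle point. Zero-point energy is what a molecule's vibrations keep at absolute zero; a barrier takes in its change from starting point to saddle point. This step's barrier is 22.2 kcal/mol in electronic energy and 20.4 kcal/mol with zero-point energy: a correction of -1.8 kcal/mol. Among 72 steps of this class the correction runs from -1.8 kcal/mol to -1.3 kcal/mol in four cases of five, with -1.5 kcal/mol as its median; the step told here lies at the lower end of that range. With 1.5 kcal/mol taken off, the electronic barrier met the barrier with zero-point energy within 0.3 kcal/mol in at least four of five counted steps; the same serves for a further step of the class. For this step the median correction gives 20.7 kcal/mol, the computed barrier 20.4 kcal/mol: a gap of 0.3 kcal/mol, inside the margin.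

How often such an estimate holds was counted on some computed cases of the class; for further cases it may hold less often.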